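`CC(C)[C@H:6]([CH2:4][CH:1]=[CH2:8])[CH:3]=[CH2:2]>>CC(C)/[CH:6]=[CH:3]\[CH2:2][CH2:8][CH:1]=[CH2:4]`

`C1CC1[C@@H:6]([CH2:4][CH:1]=[CH2:8])[CH:3]=[CH2:2]>>C1CC1/[CH:6]=[CH:3]\[CH2:2][CH2:8][CH:1]=[CH2:4]`

Taken from left to right as drawn, the one reaction is a Cope rearrangement and so is the other.

The single change between the two structures is the group on C6: the isopropyl member carries an isopropyl group there, the cyclopropyl member a cyclopropyl group. The left-hand side of each reaction is a chain running C8, C1, C4, C6, C3, C2, with the group as a branch on C6; the right-hand side is a chain running C4, C1, C8, C2, C3, C6, with the group at its C6 end. The same bonds change in both reactions. C8-C2 forms and C4-C6 breaks. C1-C4 and C6-C3 each rise to a double bond, and C8-C1 and C3-C2 each drop to a single bond. The group therefore sits directly on an atom whose bonds change: on the left-hand side C6 is an end of the C4-C6 bond that breaks, and on the right-hand side it is an end of the C6-C3 double bond.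

Structures are not part of the comparison: reactants and products are the gas-phase ones in both media; two reaction energies within 1.0 kcal/mol of each other are too close to call; otherwise the more negative one is named as the lower; both reaction energies are defined alike: the difference between the reactant and the product, each at its lowest located minimum, with the left-hand side subtracted; the level B3LYP-D3(BJ)/def2-SVP and electronic energy are common to the four reaction energies.

In the gas phase the isopropyl member shows a reaction energy of -1.4 kcal/mol, the cyclopropyl member one of -2.5 kcal/mol: the cyclopropyl member is lower in reaction energy by 1.1 kcal/mol.

The reaction energies in a conductor-like polarizable continuum model of toluene are -1.5 kcal/mol (the isopropyl member) and -2.5 kcal/mol (the cyclopropyl member); with a difference of 1.0 kcal/mol no lower member is named.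

The difference, the cyclopropyl member's reaction energy less the isopropyl member's, is itself a reaction energy: that of a formal exchange, the cyclopropyl member's reaction run forwards and the isopropyl member's run backwards.

Putting the conductor-like model of toluene in place of the gas phase shifts the isopropyl member's reaction energy by -0.1 kcal/mol and the cyclopropyl member's by 0.0 kcal/mol; that takes the difference from -1.1 kcal/mol to -1.0 kcal/mol: a change of 0.1 kcal/mol.

For 218 pairs from 172 reactions of the class, 0.2 kcal/mol is the median size of a difference's change, 0.1 kcal/mol that of a reaction energy's shift; in eight pairs out of ten the change is 0.4 kcal/mol or less; 157 pairs can be ranked in the gas phase, and in the conductor-like model of toluene the ranking is unchanged in 153, reversed in none and lost, as too close, in 4; this pair was itself counted.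

In the case of one more pair from this class, the difference in the gas phase is kept as the estimate in the conductor-like model of toluene, with 0.4 kcal/mol either way covering eight cases out of ten; of the 157 ranked pairs the ranking survives in 153; here the difference is no steadier than a single reaction energy, whose median shift is 0.1 kcal/mol against 0.2 kcal/mol; what is measured is the change of medium, not the error of the continuum model.

This pair's own difference changes by 0.1 kcal/mol between the two settings, within the rule's 0.4 kcal/mol; in the gas phase the lower reaction energy belongs to the cyclopropyl member; in the conductor-like model of toluene the call is too close.

How often such an estimate holds was counted on some computed cases of the class; for further cases it may hold less often.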